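How high is the barrier when a sulfenic acid adds across this alkyne, and what margin do I keep for a further step of this kind?

Let us begin with the groups that sit at the reacting atoms in `CC(=O)OCC(C)(C)[C:2]#[CH:8].C[S:9][OH:5]>>CC(=O)OCC(C)(C)[C:2](=[CH2:8])[S@@:9](C)=[O:5]`. As drawn, from left to right, this step is a syn addition of a sulfenic acid to an alkyne over five centres, giving the vinyl sulfoxide. The first molecule, `[CH:8]#[C:2]C(C)(C)COC(C)=O`, is a terminal alkyne. Its end carbon, C8, bears one hydrogen. The inner alkyne carbon, C2, is joined to a quaternary carbon carrying two methyl groups and a methylene group, and that methylene group is tied through oxygen to an acetyl group, giving an acetate ester. The second molecule, `C[S:9][OH:5]`, has S9 bearing a methyl group and O5, and O5 bearing H5. On the drawing, O5-H5 breaks, C8-H5 forms and C2-S9 forms. In the product, C8-C2 stands as a double bond, C8 is a methylene end with two hydrogens, C2 bears S9 and the quaternary carbon, and S9 bears C2, its methyl group and a doubly bound O5.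

In the steps of this class two molecules meet at the saddle point; either barrier is a height above the separated molecules; energies, harmonic frequencies and geometries are from B3LYP-D3(BJ)/def2-SVP, gas phase. At absolute zero the vibrations still hold energy, the zero-point energy; its change up to the saddle point corrects the electronic barrier. This step shows 5.1 kcal/mol as electronic barrier and 3.9 kcal/mol with zero-point energy, hence a correction of -1.2 kcal/mol. With 338 of the class's steps counted the median correction is -1.3 kcal/mol; four in five range from -1.6 kcal/mol to -0.7 kcal/mol; the step told here lies inside that range. For a further step of the class: its electronic barrier less 1.3 kcal/mol, margin 0.6 kcal/mol: enough in at least four of five counted steps. What the median correction gives here, 3.8 kcal/mol, misses the computed 3.9 kcal/mol by 0.1 kcal/mol: inside the margin. B3LYP-D3(BJ)/def2-SVP puts this step's electronic barrier too low: on the same geometries ωB97M-V/def2-TZVP gives 12.5 kcal/mol.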